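`COC(=O)[CH:3]=[N+:2]=[N-:7].C[C:6]1=[CH:1]C1`

The ring in which the bonds change has five atoms: C3, N2 and N7 from one molecule, C1 and C6 from the other. The three-atom partner is `COC(=O)[CH:3]=[N+:2]=[N-:7]`, where C3 carries a hydrogen and the methyl ester group, N2 bears the formal positive charge and the terminal N7 the negative one. The two-atom partner is `C[C:6]1=[CH:1]C1`, a three-membered carbocycle whose double bond joins C6, which carries a methyl group, to C1, which carries a hydrogen.

What has to happen is read off the product, `COC(=O)[C@H:3]1[N:2]=[N:7][C@H:1]2C[C@@:6]12C`. C3-C6 forms, and N7-C1 forms. C3-N2 drops to a single bond, and C6-C1 drops to a single bond. N2 and N7 are drawn with a double bond between them on both sides, and the formal charges are gone in the product. The small carbocycle stays intact and ends up sharing its C6-C1 edge with the new five-membered heterocycle.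

The drawings leave several things open. How high is the climb? Where on the way does the top come? Do the two new bonds grow side by side, or does one of them run ahead? Is there any resting place between the two ends?

Two conventions are needed for the walk along the path. For the energies, the level is B3LYP-D3(BJ)/def2-SVP in the gas phase and the energies are given in electronic energy, unless something else is named; a barrier is counted from the complex of the two partners. For the bonds, bond orders are Wiberg bond orders in the IAO basis.

The place to look on the way up is the pair of gaps that must close, one between carbon and carbon, one between nitrogen and carbon. The calculation finds that at 25% of the stretch of the path in which the bonds change the electronic energy at B3LYP-D3(BJ)/def2-SVP in the gas phase is 15.2 kcal/mol above the complex of the two partners, with C3-C6 at 2.38 Å (bond order 0.20), N7-C1 at 2.35 Å (0.20).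

Where is the top? In the computed path the transition state comes at 31% of the stretch of the path in which the bonds change. Its place can also be read from the bonds themselves: judged by how far the bond changes have come, the transition state is early.

How high is it? The saddle point stands for a barrier in electronic energy above the complex of the two partners at B3LYP-D3(BJ)/def2-SVP in the gas phase that comes to 15.7 kcal/mol. A single-point energy on the same geometry yields a barrier in electronic energy above the complex of the two partners at ωB97M-V/def2-TZVP//B3LYP-D3(BJ)/def2-SVP in the gas phase that comes to 18.5 kcal/mol.

Which of the two new bonds has come further at that top? According to the bond orders, C3-C6 and N7-C1 are about equally far along at the transition state.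

How do they stand further along, where each passes the middle of its own change? For the carbon-carbon bond, C3-C6 reaches half of its change at 46% of the stretch of the path in which the bonds change. For the nitrogen-carbon bond, N7-C1 reaches half of its change at 49% of that stretch.

Is there a pause anywhere between the two ends? As for the course of the energy and the bonds, the path has a single stage.

What remains is the product end. The things to look at there are again the two new bonds of the bicyclic product, and how the energy stands against the starting complex. Close to the end of the computed path, at 96% of the stretch of the path in which the bonds change the electronic energy at B3LYP-D3(BJ)/def2-SVP in the gas phase is 33.9 kcal/mol below the complex of the two partners, with C3-C6 at 1.59 Å (bond order 0.93), N7-C1 at 1.64 Å (0.91).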